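`CC(O/[CH:6]=[CH:5]/[OH:8])=[C:2]=[O:4]`

Let us take this one from the bonds. Two bonds have to be made: C6-C2 forms and O4-H8 forms. One has to go: O8-H8 breaks. Where do these atoms sit? Look at the reactant, `CC(O/[CH:6]=[CH:5]/[OH:8])=[C:2]=[O:4]`. C2 is the central carbon of the ketene unit and carries the oxygen O4. An ether oxygen links the neighbouring carbon of the ketene to C6, and C6 is doubly bonded to C5, which bears the hydroxyl group O8-H8.

Now follow the changes through. C6-C2 forms, so a ring of four atoms closes in the product, `CC1=[C:2]([OH:4])[CH:6]([CH:5]=[O:8])O1`, made of C2, C6, the ether oxygen and the carbon that bears the methyl group. The hydrogen H8 passes from O8 to O4. What happens to the bonds in between? C6-C5 drops to a single bond, C5-O8 rises to a double bond, and C2-O4 drops to a single bond. You end with an aldehyde group on C6 and a hydroxyl group on C2.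

What does the saddle point look like? Count the reacting atoms: C2, O4, H8, O8, C5, C6. At the saddle point they form a ring of six atoms.

The saddle point and the minima on both sides of it were optimised at B3LYP-D3(BJ)/def2-SVP, and the other levels are single points on those geometries. Here are the questions you need to carry with you. How high is the barrier at the level of the geometries? What do the other levels give for it? How far does the number move from one level to the other?

One convention before any energy: the level is B3LYP-D3(BJ)/def2-SVP in the gas phase and the energies are given in electronic energy, unless something else is named; a barrier is counted from the minimum at the reactant end of the path.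

Start with the barrier. The calculation gives it level by level: the barrier in electronic energy above the minimum at the reactant end of the path in the gas phase, always with the saddle point and the minima on both sides as optimised at B3LYP-D3(BJ)/def2-SVP, comes to 21.5 kcal/mol at B3LYP-D3(BJ)/def2-SVP, 22.7 kcal/mol at B3LYP/def2-SVP and 22.1 kcal/mol at ωB97M-V/def2-TZVP.

What about the reaction energy? At the level of the geometries the calculation gives a reaction energy in electronic energy between the minima at the two ends of the path at B3LYP-D3(BJ)/def2-SVP in the gas phase that comes to -4.3 kcal/mol. Leaving out the dispersion term gives a reaction energy in electronic energy between the minima at the two ends of the path at B3LYP/def2-SVP//B3LYP-D3(BJ)/def2-SVP in the gas phase that comes to -3.7 kcal/mol. The third level gives a reaction energy in electronic energy between the minima at the two ends of the path at ωB97M-V/def2-TZVP//B3LYP-D3(BJ)/def2-SVP in the gas phase that comes to -7.6 kcal/mol.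

Now the shifts in the barrier, in the same order. For the dispersion term, the calculation finds that at B3LYP-D3(BJ)/def2-SVP, in electronic energy, the D3(BJ) dispersion term lowers the barrier, counted from the minimum at the reactant end of the path, by 1.2 kcal/mol. And for the third level, in electronic energy in the gas phase, the change from B3LYP-D3(BJ)/def2-SVP to ωB97M-V/def2-TZVP//B3LYP-D3(BJ)/def2-SVP moves the barrier, counted from the minimum at the reactant end of the path, by 0.6 kcal/mol, which counts as about the same.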